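Here is the step on the board: `CCOC(=O)[CH2:3][c:6]1[n:7][o:5][c:8](=O)[o:2]1>>CCOC(=O)[CH2:3][N:7]=[C:6]=[O:2].O=[C:8]=[O:5]`. Start on the left and read off the groups. You have an ethyl ester group, and its carbonyl carbon is joined to a methylene carbon, C3. C3 is bonded to C6, and C6 belongs to a ring. The reactant holds a five-membered ring. Walk around it: C6 is bonded to N7, N7 to O5, O5 to C8, C8 to O2, and O2 back to C6. C8 also carries a carbonyl oxygen outside the ring.

So what stands next to the reacting atoms? C6 has three neighbours: C3, N7 and O2. N7 has two neighbours, C6 and O5, and carries no substituent. O5 stands between N7 and C8, and O2 stands between C8 and C6.

Now look at the right side. What do you find there? You find two products: an isocyanate that keeps the ester group, and carbon dioxide. In the isocyanate, N7 carries C3 and is joined to C6, which is joined to O2. The carbon dioxide is made of C8, O5 and the carbonyl oxygen of C8.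

What must happen at C3? C3-C6 breaks and C3-N7 forms, so the methylene carbon leaves C6 and ends up on N7. And what happens to the ring? N7-O5 breaks and C8-O2 breaks, so the ring comes apart into two fragments. C6-O2 rises to a double bond, and O5-C8 rises to a double bond. Count the drawn changes: one bond forms and three bonds break, all in the same step. How high is the barrier of this step?

Each number in a solvent rests on single points at the gas-phase geometries, in electronic energy at B3LYP-D3(BJ)/def2-SVP, and is set against the gas phase; the barrier is counted from the minimum at the reactant end of the path; up to 0.5 kcal/mol counts as about the same. The calculation gives this step a barrier of 39.3 kcal/mol in the gas phase. In the conductor-like model acetonitrile raises the barrier by 1.0 kcal/mol and toluene raises it by 0.6 kcal/mol. In SMD acetonitrile raises the barrier by 1.1 kcal/mol and toluene raises it by 0.6 kcal/mol. For each solvent the two continuum models, the conductor-like one and SMD, give barriers within 0.5 kcal/mol of each other. The charges are IAO charges. The labelled atoms are the methylene carbon C3 and the ring atoms C6, N7, O5, C8 and O2: at them C3-N7 forms, C3-C6 breaks, N7-O5 breaks, C8-O2 breaks, C6-O2 rises to a double bond and O5-C8 rises to a double bond. Signs aside, the labelled atoms bear 0.36 e more charge at the transition state than at the reactant end of the path. Take 100 steps computed alike whose labelled atoms bear over 0.10 e more charge, signs aside, at the transition state: acetonitrile in the conductor-like model lowers the barrier in 64 of them, leaves it about the same in 20 and raises it in 16; this step is among the 16 with the higher barrier; in SMD acetonitrile raises this step's barrier.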